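Notes for later. The forecaster could see the structures, which bonds change, the level, the medium and what was being asked. It could see no number from the calculation.

The step as drawn is `C[N+:9](=[CH2:3])[CH2-:6].CCCC[C:2]#[CH:4]>>CCCC[C:2]1=[CH:4][CH2:3][N:9](C)[CH2:6]1`. The step drawn here, read from left to right, is a 1,3-dipolar cycloaddition of an azomethine ylide to an alkyne. Partner A is `[CH2:3]=[N+:9]([CH2-:6])C`, which bears C3, C6 and N9, and partner B is `[CH:4]#[C:2]CCCC`, which bears C2 and C4. C3 and C6 are the two methylene ends of partner A, each joined to N9, which also bears a methyl group. C4 is the terminal alkyne carbon with its hydrogen, and C2 is the alkyne carbon that bears the butyl chain. The new bonds are C3-C4 and C6-C2, and they close a five-membered ring of C2, C4, C3, N9 and C6. In the product C4-C2 is drawn as a double bond, and C3-N9 drops to a single bond.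

The forecaster reasoned that partner A was a very electron-rich dipole. It judged that partner B, a plain alkyl-substituted alkyne, would be a weak acceptor. The forecaster concluded that the filled orbital of the dipole should meet the empty orbital of the alkyne, with a low intrinsic barrier for such a pairing. Counted from the complex of the two partners, the enthalpy barrier was expected to be low. The forecaster expected a strongly exothermic step because two sigma bonds would be gained for a pi bond and a weak dipole. A low barrier and strong exothermicity should put the transition state early, with both forming bonds still long. To the forecaster, C4 looked exposed and easy to approach. C2 should be shielded by the butyl chain and should be a slightly poorer acceptor. The forecaster expected C3-C4 to be clearly shorter than C6-C2 at the transition state.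

Now the calculation, starting with the energies. Energies are given in enthalpy at ωB97M-V/def2-TZVP//B3LYP-D3(BJ)/def2-SVP in the gas phase and a barrier is counted from the complex of the two partners, unless something else is named. For the height of the step the calculation gives a 4.0 kcal/mol barrier at ωB97M-V/def2-TZVP//B3LYP-D3(BJ)/def2-SVP in the gas phase, in enthalpy, above the complex of the two partners. The blind forecast of 8.0 kcal/mol for the barrier in enthalpy above the complex of the two partners at ωB97M-V/def2-TZVP//B3LYP-D3(BJ)/def2-SVP in the gas phase proved 4.0 kcal/mol too high. Over the whole step the calculation has a -80.2 kcal/mol reaction energy at ωB97M-V/def2-TZVP//B3LYP-D3(BJ)/def2-SVP in the gas phase, in enthalpy, between the minima at the two ends of the path.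

What goes into the barrier? On the cost of distortion, the electronic distortion energy of partner A at B3LYP-D3(BJ)/def2-SVP in the gas phase, 4.1 kcal/mol, is smaller than that of partner B, 5.8 kcal/mol. Against that stands an electronic interaction energy of -11.2 kcal/mol between the two distorted partners at the transition state at B3LYP-D3(BJ)/def2-SVP in the gas phase. On the frontier orbitals, the gap from the HOMO of partner A to the LUMO of partner B at B3LYP-D3(BJ)/def2-SVP, 5.3 eV, is smaller than the gap from the HOMO of partner B to the LUMO of partner A at B3LYP-D3(BJ)/def2-SVP, 7.2 eV.

Next, the geometry of the saddle point, which comes with a single imaginary frequency of 272i cm-1. C3-C4 makes up 52% of the stretching of the two forming bonds in the imaginary mode, and C6-C2 makes up 48% of the stretching of the two forming bonds in the imaginary mode. At the terminal alkyne carbon the optimised structure has C3-C4 measuring 2.53 Å at the transition state. The forecast of 2.24 Å for C3-C4 proved 0.29 Å too short. At the carbon with the butyl chain it has C6-C2 measuring 2.52 Å. The forecast of 2.44 Å for C6-C2 proved 0.08 Å too short, which counts as a hit. For scale, the finished ring has C3-C4 measuring 1.50 Å at the product end of the path and C6-C2 measuring 1.51 Å.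

Lengths alone leave open how much bonding is there. By bond order is meant the Wiberg bond order in the IAO basis, by charge the IAO charge, at B3LYP-D3(BJ)/def2-SVP. The new bonds appear as C3-C4 with a bond order of 0.20 at the transition state and C6-C2 with a bond order of 0.19. The triple bond of partner B appears as C4-C2 with a bond order of 2.66. On partner A the calculation has C3-N9 with a bond order of 1.35 and N9-C6 with a bond order of 1.35. Partner A has given up 0.11 e of charge at the transition state, and partner B has taken up 0.11 e of charge at the transition state. Along the path the bonds change in one stage, and the structure has a synchronicity of 0.99 at the transition state. C3-C4 and C6-C2 are about equally far along at the transition state. On average the two forming bonds stand at 18% of their change in bond order at the transition state. The blind forecast that the transition state would be early holds: the transition state is early.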